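On seeing `c12nc(-c3ccc(cc3)O[c:1]3[cH:8][cH:9]c(F)cc3)[nH]c(c2cccc1)=O.[CH3:5]>>c1(O[C:1]2C=CC(=[CH:9][C@@H:8]2[CH3:5])F)ccc(cc1)-c1[nH]c(c2c(n1)cccc2)=O`, the forecaster pictured a methyl radical adding to an aromatic carbon of the fluorinated ring. What happens here is an addition of a small carbon radical to a ring carbon of a six-membered aromatic ring. In the substrate an ether oxygen on C1 links the fluorinated ring to a second benzene ring. C8 is bonded to C1 and to C9, and the fluorine stands on the ring carbon bonded to C9. C5 is the carbon of the methyl radical, and the new bond C8-C5 forms at C8. In the product C1-C8 and C8-C9 are drawn as single bonds.

The forecaster reasoned from methyl addition to an unactivated benzene ring. That addition should be exothermic because a strong sigma bond would offset the lost aromatic character. Spin should spread over the ring, and the oxygen on C1 should stabilise it through a lone pair. The forecaster expected this to lower the electronic barrier slightly. The aryloxy group beside C8 should add a small penalty. The fluorine should have only a small inductive effect. The forecaster judged the quinazolinone part too distant for more than a mild electron-withdrawing influence. Joining two species into one should lose translational and rotational entropy, and the forecaster reasoned that new soft modes would recover only part of it. The forecaster expected this loss to add to the electronic barrier in the free energy. An exothermic step should have an early transition state, and the forecaster expected a long forming bond C8-C5 there.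

Now the energies. A neural network potential named OrbMol v2 provided energies and coordinates. Gas-phase free energy (1 atm, 298 K, low modes after Grimme) is meant, counted from the isolated molecules. The step has an 18.9 kcal/mol barrier. The blind guess of 19.0 kcal/mol for the barrier turned out 0.1 kcal/mol too high. The calculation also gives a reaction energy that comes to -3.9 kcal/mol between the separate, relaxed molecules of the two sides. A single starting conformer stands behind the barrier.

The ring bonds at C8 come next, with a C1-C8 separation of 1.39 Å at the reactant end of the path and C8-C9 at 1.39 Å in the path's first minimum. Beside these stand C1-C8 at 1.41 Å in the transition structure and C8-C9 at 1.41 Å at the transition state. The computed structures then show C1-C8 at 1.50 Å at the product end and C8-C9 at 1.50 Å at the path's product end. For the new bond the computation gives C8-C5 of length 1.54 Å at the path's product end. The same bond appears as C8-C5 at 2.19 Å at the transition state. The forecast of 2.29 Å for C8-C5 proved 0.10 Å too long. The potential approximates ωB97M-V in def2-TZVPD. The energy of the separated reactants was raised by four tenths of a kcal/mol, to match DFT on similar steps.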